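Start with what sits on the reacting atoms. In the azide `C[Si](C)(C)[N:1]=[N+:4]=[N-:9]`, N1 carries the trimethylsilyl group, N4 is the central nitrogen with the formal positive charge, and N9 is the free end with the formal negative charge. In the alkene `CC(=O)O[CH:6]=[CH2:3]`, C6 bears the acetoxy group through its oxygen, and C3 is the unsubstituted methylene end.

The product `CC(=O)O[C@@H:6]1[N:9]=[N:4][N:1]([Si](C)(C)C)[CH2:3]1` shows how the two were joined. The silylated nitrogen went to the methylene carbon, where N1-C3 forms. The free nitrogen end went to the oxygen-bearing carbon, where N9-C6 forms. That makes two new bonds, and the drawn product is a five-membered ring holding three nitrogens and two carbons. Inside it, C3-C6 drops to a single bond and N1-N4 drops to a single bond, while the acetoxy group and the silyl group stay on their atoms. At the saddle point the reacting atoms form a ring of five.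

The geometries of the saddle point and of the minima on both sides were optimised at B3LYP-D3(BJ)/def2-SVP in the gas phase. The other levels are single points on those same structures. For somebody who wants to quote a barrier for this cycloaddition, the questions are practical ones. How high is the barrier at the level that found the geometries? What does each of the other three levels give for the same step? How does the energy of reaction come out at each of them? And by how much does each barrier differ from that of the geometry's own level?

A word on conventions comes before any energy: what follows is electronic energy at B3LYP-D3(BJ)/def2-SVP in the gas phase wherever nothing else is named, with each barrier counted from the separated molecules.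

For the climb to the saddle point, keeping the structures of the saddle point and of the minima on both sides as B3LYP-D3(BJ)/def2-SVP gave them, the barrier in electronic energy above the separated molecules in the gas phase is 17.3 kcal/mol at B3LYP-D3(BJ)/def2-SVP, 22.9 kcal/mol at B3LYP-D3(BJ)/def2-TZVP, 25.8 kcal/mol at M06-2X/def2-TZVP and 22.2 kcal/mol at PBE0-D3(BJ)/def2-TZVP.

Next the energy of the finished ring against the two starting molecules. The geometry's own level yields a reaction energy in electronic energy between the separate, relaxed molecules of the two sides at B3LYP-D3(BJ)/def2-SVP in the gas phase that comes to -22.0 kcal/mol. The first single point returns a reaction energy in electronic energy between the separate, relaxed molecules of the two sides at B3LYP-D3(BJ)/def2-TZVP//B3LYP-D3(BJ)/def2-SVP in the gas phase that comes to -14.6 kcal/mol. After that comes a reaction energy in electronic energy between the separate, relaxed molecules of the two sides at M06-2X/def2-TZVP//B3LYP-D3(BJ)/def2-SVP in the gas phase that comes to -21.1 kcal/mol. The remaining single point has a reaction energy in electronic energy between the separate, relaxed molecules of the two sides at PBE0-D3(BJ)/def2-TZVP//B3LYP-D3(BJ)/def2-SVP in the gas phase that comes to -23.1 kcal/mol.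

Now the shifts of the barrier, taken in the same order of levels. Set against B3LYP-D3(BJ)/def2-SVP, B3LYP-D3(BJ)/def2-TZVP//B3LYP-D3(BJ)/def2-SVP raises the barrier, counted from the separated molecules, by 5.6 kcal/mol, both in electronic energy in the gas phase. Set against B3LYP-D3(BJ)/def2-SVP, M06-2X/def2-TZVP//B3LYP-D3(BJ)/def2-SVP raises the barrier, counted from the separated molecules, by 8.5 kcal/mol, both in electronic energy in the gas phase. Set against B3LYP-D3(BJ)/def2-SVP, PBE0-D3(BJ)/def2-TZVP//B3LYP-D3(BJ)/def2-SVP raises the barrier, counted from the separated molecules, by 4.9 kcal/mol, both in electronic energy in the gas phase.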